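`[CH:6]#[N+:9][O-:4].FC(F)(F)Oc1ccc([C:1]#[N:8])cc1>>FC(F)(F)Oc1ccc(-[c:1]2[o:4][n:9][cH:6][n:8]2)cc1`

`Br[C:6]#[N+:9][O-:4].FC(F)(F)Oc1ccc([C:1]#[N:8])cc1>>FC(F)(F)Oc1ccc(-[c:1]2[o:4][n:9][c:6](Br)[n:8]2)cc1`

One class holds both reactions shown: taken from left to right as drawn, either one is a 1,3-dipolar cycloaddition of a nitrile oxide to a cyano group.

In the hydrogen member and the bromo member alike, one molecule on the left-hand side is the same: a benzene ring carrying a cyano group, with C1 triply bonded to N8, and, opposite it across the ring, a trifluoromethoxy group. The other molecule on the left-hand side is in each case a nitrile oxide, with C6, N9 and O4 in a row, C6 triply bonded to N9, a formal positive charge on N9 and a formal negative charge on O4. Each right-hand side is one molecule. In it, a ring of five atoms runs C1, O4, N9, C6, N8 and back to C1, and the benzene ring stands on C1. Two bonds are present on the right-hand side that are absent on the left-hand side: C6-N8 and O4-C1. No pair of bonded atoms comes apart. What is gone is the triple bond between C6 and N9 and the triple bond between N8 and C1: each pair remains joined as a bond of the new ring, and the formal charges are gone too. The one group that is changed stands on C6: a hydrogen atom in the hydrogen member, a bromine atom in the bromo member. C6 is an atom whose bonds change, and the group is attached directly to it on both sides: on the left at the carbon end of the nitrile oxide, on the right on the ring carbon between N9 and N8.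

Lower means further towards the negative; at 1.0 kcal/mol or less apart, two reaction energies are too close to call; what is compared throughout is the reaction energy at B3LYP-D3(BJ)/def2-SVP in the gas phase; one definition serves both members: right-hand side less left-hand side, taken between the separate, relaxed molecules of the two sides; reactants and products keep the structures optimised at B3LYP-D3(BJ)/def2-SVP, where their harmonic frequencies are computed as well; each free energy is that of ideal gases at 1 atm and 298.15 K; two molecules end as one in both reactions: translation and rotation are given up for vibration, a loss of entropy that the free energy counts and the electronic energy does not.

Taken in electronic energy, the reaction energy is -57.7 kcal/mol in the hydrogen member's case and -62.6 kcal/mol in the bromo member's; the two differ by 4.9 kcal/mol, with the bromo member the lower.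

In free energy the hydrogen member shows a reaction energy of -39.9 kcal/mol, the bromo member one of -44.9 kcal/mol, so that the bromo member lies 5.0 kcal/mol lower.

On paper, the bromo member's reaction forwards and the hydrogen member's backwards add up to an exchange, whose energy is the bromo member's reaction energy less the hydrogen member's.

The hydrogen member's reaction energy shifts by +17.8 kcal/mol between electronic energy and free energy; the bromo member's shifts by +17.7 kcal/mol; with its sign, the difference is -4.9 kcal/mol before and -5.0 kcal/mol after the change, 0.1 kcal/mol apart.

For this class the count runs over 60 pairs, which draw on 45 reactions: the median sizes are 17.7 kcal/mol for the shift of a reaction energy and 0.5 kcal/mol for the change of a difference; in eight pairs out of ten the change stays at 1.3 kcal/mol or less; a lower member can be named in electronic energy in 39 pairs: in free energy the same member is lower in 31, the other in none, and the call is too close in 8; this pair is part of that count.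

Looking ahead to the next pair of this class, no correction is applied: the difference in electronic energy is taken over in free energy, and eight times out of ten that misses by 1.3 kcal/mol or less; the lower member stays the lower in 31 of 39 pairs that can be ranked; for a single reaction energy the median shift is 17.7 kcal/mol, two times the difference's 0.5 kcal/mol or more; the 1.3 kcal/mol reflects how the differences scatter, not how accurate the harmonic treatment is.

For this pair the rule is off by 0.1 kcal/mol, a miss within the 1.3 kcal/mol that covers eight pairs in ten; and the bromo member keeps the lower reaction energy from electronic energy to free energy.

How often such an estimate holds was counted on some computed cases of the class; for further cases it may hold less often.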